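Look at what is drawn before anything else. The ethyl member is `CC[N+:2](=[CH2:6])[O-:9].FC(F)C[C:7]#[CH:5]>>CC[N:2]1[CH2:6][C:7](CC(F)F)=[CH:5][O:9]1`. The alkyne `C#CCC(F)F` serves in both members, and the one change sits on the nitrone: the ethyl group on N2 gives way to a phenyl group in the partner `C=[N+]([O-])c1ccccc1`.

N2 takes no new bond of its own. Its two neighbours do: C6-C7 forms at one end of the nitrone and O9-C5 forms at the other, closing a five-membered ring with the two alkyne carbons. C6-N2 drops to a single bond in the same step. The changed group stands one bond away from C6 and from O9. How high is the barrier with each group?

From the structures alone, the forecaster reasoned that a phenyl ring on N2 would conjugate with the nitrone and settle the reactant. That conjugation should be partly lost at the transition state as N2 bent out of plane. The ring would also pull electron density off the dipole and leave it a weaker donor toward the alkyne. An ethyl group would give up nothing of that sort and should keep the filled orbital of the nitrone relatively high. The forecaster concluded that the ethyl member would have the lower barrier, and it guessed a size for the gap between the two.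

Unless something else is named, barriers are counted from the separated molecules and given in electronic energy, in the gas phase, at ωB97M-V/def2-TZVP//B3LYP-D3(BJ)/def2-SVP. The blind forecast that the ethyl member would have the lower barrier does not hold: the barrier in electronic energy above the separated molecules at ωB97M-V/def2-TZVP//B3LYP-D3(BJ)/def2-SVP in the gas phase for the phenyl member, 10.3 kcal/mol, is lower than that for the ethyl member, 12.6 kcal/mol. Across the pair, the barrier in electronic energy above the separated molecules at ωB97M-V/def2-TZVP//B3LYP-D3(BJ)/def2-SVP in the gas phase of the phenyl member lies 2.3 kcal/mol below that of the ethyl member. On the size of that gap, the blind forecast of 2.0 kcal/mol for the gap by which the ethyl member would lie below the other, both barriers taken in electronic energy above the separated molecules at ωB97M-V/def2-TZVP//B3LYP-D3(BJ)/def2-SVP in the gas phase, came out 4.3 kcal/mol too large.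

Now to the transition states, where the nitrone and the alkyne meet at both ends. By bond order is meant the Wiberg bond order in the IAO basis, at B3LYP-D3(BJ)/def2-SVP. The group sits on N2, and C6 and O9 are the atoms beside it. The bonds to ask about are C6-C7, at the carbon beside N2, and then O9-C5, at the oxygen beside N2. For the ethyl member, at the transition state of the ethyl member, C6-C7 and O9-C5 are about equally far along. Setting the phenyl member beside it, the two members are about the same in the mean share of their change in bond order that the two forming bonds have made, the share of its change in bond order that C6-C7 has made, the share of its change in bond order that O9-C5 has made and the synchronicity, all at the transition state. Where the two stand on the path is a separate question. The transition state is early in both members.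

The step ends in the ring as drawn, `CC[N:2]1[CH2:6][C:7](CC(F)F)=[CH:5][O:9]1` for the ethyl member and `FC(F)C[C:7]1=[CH:5][O:9][N:2](c2ccccc2)[CH2:6]1` for the phenyl member. C7-C5 drops to a double bond, and the chain with its two fluorines stays on C7. Now the energy of that whole change. The reaction energy in electronic energy between the separate, relaxed molecules of the two sides at ωB97M-V/def2-TZVP//B3LYP-D3(BJ)/def2-SVP in the gas phase for the ethyl member, -50.7 kcal/mol, is higher than that for the phenyl member, -53.4 kcal/mol.

One more comparison of the barriers remains. The barrier in electronic energy above the separated molecules at B3LYP-D3(BJ)/def2-SVP in the gas phase for the phenyl member, 4.2 kcal/mol, is lower than that for the ethyl member, 6.9 kcal/mol.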